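Start at the reactant end of the path, where every bond still stands as drawn. The molecule there is `CCC[C:7]1=[CH:8][C@@:2](C)([C:9](=O)OC)[CH:5]=[CH:1]1`, and the step as drawn is `CCC[C:7]1=[CH:8][C@@:2](C)([C:9](=O)OC)[CH:5]=[CH:1]1>>CCC[C:7]1=[CH:1][CH:5]=[C:2](C)[C@@H:8]1[C:9](=O)OC`. The step drawn here, read from left to right, is a [1,5]-sigmatropic shift of an acyl group around a cyclopentadiene ring.

Take the reactant ring atom by atom. It has five carbons: C2, C8, C7, C1 and C5. C2 is its one saturated carbon and carries no hydrogen. Its four neighbours are all carbon: the ring atoms C8 and C5, the carbon of a methyl group, and C9, the carbonyl carbon of the ester group. C9 has a carbonyl oxygen and a methoxy oxygen on it. On one side of C2 stands C8, which bears a hydrogen and is joined by a double bond to C7. C7 bears the propyl chain. On the other side of C2 stands C5, which bears a hydrogen and is joined by a double bond to C1. C1 bears a hydrogen too and is joined to C7 by a single bond. The reactant's one stereocentre is C2.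

Now follow the ester group. It is attached to the ring through C9 alone, and C9 is the atom that changes partner. The bond C9-C2 breaks. The new bond C9-C8 forms between the same carbon and the ring neighbour of C2. That makes one bond formed and one broken, and the ester group itself stays whole.

The ring double bonds then have to shift to suit. C8-C7 drops to a single bond, and C1-C5 drops to a single bond. C2-C5 rises to a double bond, and C7-C1 rises to a double bond.

The product is `CCC[C:7]1=[CH:1][CH:5]=[C:2](C)[C@@H:8]1[C:9](=O)OC`. Its ring still has five carbons. C8 is now the saturated ring carbon, and it carries the ester group and keeps its hydrogen. Its ring neighbours are C2, with the methyl group, and C7, with the propyl chain. C2 keeps its methyl group and no longer holds the ester group. No hydrogen changes place in the step. The product's one stereocentre is C8.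

Energies are electronic, at B3LYP-D3(BJ)/def2-SVP in the gas phase, counted from the minimum at the reactant end of the path; how far a bond has come means the share made of its change in Wiberg bond order between the path's two ends. The barrier comes to 26.3 kcal/mol, the reaction energy to -5.5 kcal/mol. The saddle point in numbers: C9-C8 1.84 Å (bond order 0.46) and C9-C2 1.85 Å (bond order 0.46). At the saddle point the two forming and breaking bonds have come 49% of their way on the mean; its class, 184 steps computed alike, has a median of 49%, with eight of ten from 48% to 52%: this step lies at that median. Of these steps the half with a reaction energy of -2.7 kcal/mol or under has its saddle points at a median of 49%, the other half at 50%: within a point of each other: in this class the two halves do not part; this step is of the half with the lower reaction energies. Three classes, computed alike and ordered by their median reaction energies, each with that median and, behind it, the median of how far the bonds have come at its saddle points: a 1,3-dipolar cycloaddition of a nitrile oxide to an alkyne, 158 steps: -76.0 kcal/mol, 18%; a 1,3-dipolar cycloaddition of a diazo compound to a carbonyl group, 71 steps: -10.6 kcal/mol, 42%; this step's class, 184 steps: -2.7 kcal/mol, 49%. In this step's class the bonds have come within 3 points of the class's median in eight of ten or more of the steps: so much to allow for on a next step of the class.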